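`C/[N:3]=[N+:6](\C)[N-:7]C(=O)C(F)(F)F.c1cc([C:9]#[CH:5])ccn1`

The ring of atoms in which the bonds change has five members, N3, N6, N7, C9 and C5, and it is assembled from two molecules in the reaction `C/[N:3]=[N+:6](\C)[N-:7]C(=O)C(F)(F)F.c1cc([C:9]#[CH:5])ccn1>>C[N:3]1[N:6](C)[N:7](C(=O)C(F)(F)F)[C:9](c2ccncc2)=[CH:5]1`. One molecule contributes an open chain of three nitrogen atoms. N3, at one end of the chain, carries a methyl group and is joined by a double bond to N6, the middle atom, which carries a second methyl group and a formal positive charge. N6 is linked by a single bond to N7 at the other end, and N7 carries a formal negative charge and a trifluoroacetyl group, attached through its carbonyl carbon. The other molecule contributes the two carbon atoms of a triple bond. C5 is the terminal carbon and bears one hydrogen; C9 is the inner carbon and bears a pyridine ring, attached at the ring position opposite the pyridine nitrogen. The two ends of the nitrogen chain add across the triple bond: the new bond N3-C5 forms at the methyl-bearing end, and the new bond N7-C9 forms at the end with the trifluoroacetyl group. N3-N6 drops to a single bond, and C5-C9 drops to a double bond. The new ring is neutral, with three nitrogen atoms in a row, each now held by three single bonds.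

Of this reaction's class 47 reactions are computed by us and summarised on a card (the numbers of one class's reactions, counted together); each is, as drawn, a 1,3-dipolar cycloaddition of an azimine to an alkyne; without exception they pair an azimine that bears methyl groups on its middle nitrogen and one end nitrogen and a group on the other, with a terminal alkyne; the card takes, of each reaction, the path that bonds the substituted carbon of the alkyne to the end nitrogen of the dipole that bears no methyl group; in all they have 15 to 19 non-hydrogen atoms. The setting: electronic energy, ωB97M-V/def2-TZVP//B3LYP-D3(BJ)/def2-SVP, the gas phase; a barrier is measured from the separated molecules. From 11.3 kcal/mol to 17.7 kcal/mol run the middle eight tenths of the card's barriers; the median of all is 15.1 kcal/mol. Tried on its own members, each left out in turn, the median of the others misses the calculated barrier by 2.4 kcal/mol on the mean; 51% of these estimates lie within two kcal/mol. Estimated from the other members alone, this reaction's barrier is 15.2 kcal/mol. 12.8 kcal/mol is the barrier from this reaction's own calculation. Held against the range that eight in ten of the card's barriers fill, this barrier lies inside it. The estimate stands 2.4 kcal/mol too high, which is about as large as the 2.4 kcal/mol that the card errs by on the mean. At the saddle point, N3-C5 measures 1.96 Å to 2.06 Å in eight of ten of the card's reactions, 2.02 Å by the card's estimate and 1.97 Å in the calculation; N7-C9 measures 2.24 Å to 2.46 Å in eight of ten of the card's reactions, 2.33 Å by the card's estimate and 2.41 Å in the calculation. Of the two forming bonds, estimate and calculation have the same one as the longer: N7-C9.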